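Take the left side of `CC(C)=[C:1](N)[CH:7](N)[C-:5]=[NH2+:8]>>CC(C)=[C:1](N)/[C:5]([NH2:8])=[CH:7]/N` and ask what sits on the reacting atoms. C1 carries an amino group and a double bond to a carbon that bears two methyl groups. C7, its neighbour, carries one hydrogen and a second amino group. C5 is formally negative and doubly bonded to N8, which is formally positive and bears two hydrogens. On the right side, C1 is attached to C5, N8 is an amino group on C5, and C7 keeps its hydrogen and its amino group.

What has to change? C1-C5 forms and C1-C7 breaks. C5-N8 drops to a single bond, and C5-C7 rises to a double bond.

Where was the saddle point found? The geometry of the saddle point and those of the minima on both sides were optimised at B3LYP-D3(BJ)/def2-SVP. At the saddle point, three of the four labelled atoms form a ring, and a bond that changes lies outside it. Every other level is a single point on those geometries.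

A sceptic now has two questions. How far does the barrier differ from level to level on these geometries? And what is its height at each level? Unless something else is named, an energy here is an electronic energy at B3LYP-D3(BJ)/def2-SVP in the gas phase, and a barrier is counted from the minimum at the reactant end of the path.

Begin with the level whose name differs from the geometry's own by the least lettering. Going from B3LYP-D3(BJ)/def2-SVP to B3LYP/def2-SVP//B3LYP-D3(BJ)/def2-SVP, in electronic energy in the gas phase, moves the barrier, counted from the minimum at the reactant end of the path, by 0.3 kcal/mol, which counts as about the same. What happens when both functional and basis set change? Going from B3LYP-D3(BJ)/def2-SVP to M06-2X/def2-TZVP//B3LYP-D3(BJ)/def2-SVP, in electronic energy in the gas phase, moves the barrier, counted from the minimum at the reactant end of the path, by 0.8 kcal/mol, which counts as about the same. One level remains, with another functional on that same basis set. Going from B3LYP-D3(BJ)/def2-SVP to ωB97M-V/def2-TZVP//B3LYP-D3(BJ)/def2-SVP, in electronic energy in the gas phase, raises the barrier, counted from the minimum at the reactant end of the path, by 2.7 kcal/mol.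

A shift leaves one thing open: how high is the barrier at each level? On the geometries optimised at B3LYP-D3(BJ)/def2-SVP, the saddle point's and those of the minima on both sides, the barrier in electronic energy above the minimum at the reactant end of the path in the gas phase comes to 25.1 kcal/mol at B3LYP-D3(BJ)/def2-SVP, 24.9 kcal/mol at B3LYP/def2-SVP, 26.0 kcal/mol at M06-2X/def2-TZVP and 27.9 kcal/mol at ωB97M-V/def2-TZVP.

The other end of the path deserves the same questioning. What separates the two minima at each level? The step has a reaction energy in electronic energy between the minima at the two ends of the path at B3LYP-D3(BJ)/def2-SVP in the gas phase that comes to -39.1 kcal/mol. Beside it stands a reaction energy in electronic energy between the minima at the two ends of the path at B3LYP/def2-SVP//B3LYP-D3(BJ)/def2-SVP in the gas phase that comes to -39.3 kcal/mol. Next comes a reaction energy in electronic energy between the minima at the two ends of the path at M06-2X/def2-TZVP//B3LYP-D3(BJ)/def2-SVP in the gas phase that comes to -37.5 kcal/mol. The remaining entry is a reaction energy in electronic energy between the minima at the two ends of the path at ωB97M-V/def2-TZVP//B3LYP-D3(BJ)/def2-SVP in the gas phase that comes to -35.4 kcal/mol.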